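How high is the barrier of the step `C/[CH:9]=[CH:1]/[CH2:7][O:5]/[CH:4]=[CH:8]\c1ccc(O)cc1>>C[C@H:9]([CH:1]=[CH2:7])[C@H:8](c1ccc(O)cc1)[CH:4]=[O:5]` at each level of theory used, and what shift separates each level from the level at which the geometries were optimised?

A methyl group sits on C9, at one end of the double bond between C9 and C1. C1 is joined to C7, a methylene carbon, and C7 is joined to the ether oxygen O5. On the other side of O5 stands C4, which carries a double bond to C8, and C8 bears a hydroxyphenyl group. Comparing the two sides of the drawing, C8-C9 forms and O5-C7 breaks. C4-O5 rises to a double bond, and C7-C1 rises to a double bond as well. C8-C4 drops to a single bond, and so does C1-C9. The product carries an aldehyde group on C8 and a vinyl group on C9.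

The step drawn here, read from left to right, is a Claisen-type [3,3]-sigmatropic rearrangement of an allyl vinyl or allyl aryl ether, sulfide or amine.

At the saddle point, C9, C1, C7, O5, C4 and C8 form the ring of the reacting atoms, and these six atoms lie roughly as in the boat form of cyclohexane. The saddle point and the minima on both sides were optimised at B3LYP-D3(BJ)/def2-SVP, and every other level here is a single point on those geometries. What barrier does each level give? What reaction energy does each level give? What shift separates each single point from the level of the geometries?

Unless the sentence names something else, read every energy as electronic energy at B3LYP-D3(BJ)/def2-SVP in the gas phase and every barrier as measured from the reactant at its lowest located minimum. The optimised saddle point has a barrier that comes to 26.4 kcal/mol above the reactant at its lowest located minimum, in electronic energy at B3LYP-D3(BJ)/def2-SVP in the gas phase. The single points begin with a barrier that comes to 32.1 kcal/mol above the reactant at its lowest located minimum, in electronic energy at B3LYP/def2-SVP//B3LYP-D3(BJ)/def2-SVP in the gas phase. Next in the series comes a barrier that comes to 34.1 kcal/mol above the reactant at its lowest located minimum, in electronic energy at M06-2X/6-311+G(d,p)//B3LYP-D3(BJ)/def2-SVP in the gas phase. Two single points then share one functional across two basis sets, and the first of them brings a barrier that comes to 34.6 kcal/mol above the reactant at its lowest located minimum, in electronic energy at ωB97X-D/def2-SVP//B3LYP-D3(BJ)/def2-SVP in the gas phase. Its partner brings a barrier that comes to 31.8 kcal/mol above the reactant at its lowest located minimum, in electronic energy at ωB97X-D/6-311+G(d,p)//B3LYP-D3(BJ)/def2-SVP in the gas phase. The series closes with a barrier that comes to 34.2 kcal/mol above the reactant at its lowest located minimum, in electronic energy at ωB97M-V/def2-TZVP//B3LYP-D3(BJ)/def2-SVP in the gas phase.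

Now the reaction energies, in the same order. The two optimised minima show a -11.3 kcal/mol reaction energy between the reactant and the product, each at its lowest located minimum, in electronic energy at B3LYP-D3(BJ)/def2-SVP in the gas phase. The single points open with a -6.4 kcal/mol reaction energy between the reactant and the product, each at its lowest located minimum, in electronic energy at B3LYP/def2-SVP//B3LYP-D3(BJ)/def2-SVP in the gas phase. Next stands a -14.1 kcal/mol reaction energy between the reactant and the product, each at its lowest located minimum, in electronic energy at M06-2X/6-311+G(d,p)//B3LYP-D3(BJ)/def2-SVP in the gas phase. Then comes a -14.7 kcal/mol reaction energy between the reactant and the product, each at its lowest located minimum, in electronic energy at ωB97X-D/def2-SVP//B3LYP-D3(BJ)/def2-SVP in the gas phase. After it stands a -16.4 kcal/mol reaction energy between the reactant and the product, each at its lowest located minimum, in electronic energy at ωB97X-D/6-311+G(d,p)//B3LYP-D3(BJ)/def2-SVP in the gas phase. The series closes with a -14.9 kcal/mol reaction energy between the reactant and the product, each at its lowest located minimum, in electronic energy at ωB97M-V/def2-TZVP//B3LYP-D3(BJ)/def2-SVP in the gas phase.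

The dispersion term comes on its own. At B3LYP-D3(BJ)/def2-SVP, in electronic energy, the D3(BJ) dispersion term lowers the barrier, counted from the reactant at its lowest located minimum, by 5.7 kcal/mol. Now the shifts of the single points against the level of the geometries, again in the same order. Next in the series, going from B3LYP-D3(BJ)/def2-SVP to M06-2X/6-311+G(d,p)//B3LYP-D3(BJ)/def2-SVP, in electronic energy in the gas phase, raises the barrier, counted from the reactant at its lowest located minimum, by 7.7 kcal/mol. Of the pair that shares one functional, going from B3LYP-D3(BJ)/def2-SVP to ωB97X-D/def2-SVP//B3LYP-D3(BJ)/def2-SVP, in electronic energy in the gas phase, raises the barrier, counted from the reactant at its lowest located minimum, by 8.2 kcal/mol. For its partner, going from B3LYP-D3(BJ)/def2-SVP to ωB97X-D/6-311+G(d,p)//B3LYP-D3(BJ)/def2-SVP, in electronic energy in the gas phase, raises the barrier, counted from the reactant at its lowest located minimum, by 5.4 kcal/mol. To close the series, going from B3LYP-D3(BJ)/def2-SVP to ωB97M-V/def2-TZVP//B3LYP-D3(BJ)/def2-SVP, in electronic energy in the gas phase, raises the barrier, counted from the reactant at its lowest located minimum, by 7.8 kcal/mol.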